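Bonds come first, and I need the drawing to name them: `FC(F)(F)[C:4](=[CH2:6])[N-:5][N+:3]#[C:7]C1OCCO1>>FC(F)(F)[C:4]1=[N:5][N:3]=[C:7](C2OCCO2)[CH2:6]1`. C7-C6 is the new bond. C6 is the methylene end, and C7 is the carbon that carries the ring with two oxygens. C4 carries the trifluoromethyl group. C4-C6 drops to a single bond. N5-C4 rises to a double bond. C7-N3 loses its third bond and stays double. No bond breaks outright in the drawing. The formal charges on N5 and N3 are gone on the right. The product holds a five-membered ring. Its members are C4, N5, N3, C7 and C6.

The step drawn here, read from left to right, is a 1,5-electrocyclisation of an N-vinyl nitrile imine.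

So I have the structures. Now my questions. How high is the barrier? Which number do I mean when I say "the barrier"? Does it move with the kind of energy, with the level, with the medium? Where does the step end?

I fix my convention now: the level is ωB97M-V/def2-TZVP//B3LYP-D3(BJ)/def2-SVP in the gas phase, the energies are given in electronic energy and a barrier is counted from the reactant at its lowest located minimum, unless something else is named. My starting value is a 15.8 kcal/mol barrier in electronic energy above the reactant at its lowest located minimum at ωB97M-V/def2-TZVP//B3LYP-D3(BJ)/def2-SVP in the gas phase.

Now I walk through the kinds of energy, one at a time. Zero-point energy comes next, and the saddle point sits at a 15.2 kcal/mol barrier in electronic energy with zero-point energy above the reactant at its lowest located minimum at ωB97M-V/def2-TZVP//B3LYP-D3(BJ)/def2-SVP in the gas phase. I check the geometry's own level too: at B3LYP-D3(BJ)/def2-SVP in the gas phase, electronic energy with zero-point energy in place of electronic energy moves the barrier, counted from the reactant at its lowest located minimum, by 0.6 kcal/mol: the two values count as about the same. Enthalpy is the next kind, with a 14.7 kcal/mol barrier in enthalpy above the reactant at its lowest located minimum at ωB97M-V/def2-TZVP//B3LYP-D3(BJ)/def2-SVP in the gas phase. Its shift has a direction, so I note it: at B3LYP-D3(BJ)/def2-SVP in the gas phase, enthalpy in place of electronic energy lowers the barrier, counted from the reactant at its lowest located minimum, by 1.1 kcal/mol.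

Free energy follows, and I find a 16.3 kcal/mol barrier in free energy (harmonic, 1 atm) above the reactant at its lowest located minimum at ωB97M-V/def2-TZVP//B3LYP-D3(BJ)/def2-SVP in the gas phase. Then I change the treatment of the low modes, which leaves me with a 15.9 kcal/mol barrier in free energy (low modes after Grimme, 1 atm) above the reactant at its lowest located minimum at ωB97M-V/def2-TZVP//B3LYP-D3(BJ)/def2-SVP in the gas phase.

One setting remains. A standard state fixes the concentration of a dissolved species to which its free energy is referred. The harmonic treatment now stands at a 16.3 kcal/mol barrier in free energy (harmonic, 1 M) above the reactant at its lowest located minimum at ωB97M-V/def2-TZVP//B3LYP-D3(BJ)/def2-SVP in the gas phase. The low-mode treatment stands at a 15.9 kcal/mol barrier in free energy (low modes after Grimme, 1 M) above the reactant at its lowest located minimum at ωB97M-V/def2-TZVP//B3LYP-D3(BJ)/def2-SVP in the gas phase.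

Next I keep the geometries and swap the level. The barrier in electronic energy above the reactant at its lowest located minimum in the gas phase, always with the saddle point and the minima on both sides as optimised at B3LYP-D3(BJ)/def2-SVP, comes to 18.7 kcal/mol at B3LYP-D3(BJ)/def2-SVP, 16.4 kcal/mol at B3LYP-D3(BJ)/6-31G(d), 18.6 kcal/mol at PBE0-D3(BJ)/def2-SVP, 18.7 kcal/mol at ωB97X-D/def2-SVP and 15.8 kcal/mol at ωB97M-V/def2-TZVP. I take the shifts one by one. From B3LYP-D3(BJ)/def2-SVP to B3LYP-D3(BJ)/6-31G(d)//B3LYP-D3(BJ)/def2-SVP the barrier, counted from the reactant at its lowest located minimum, falls by 2.3 kcal/mol; both barriers are in electronic energy in the gas phase. Then the second functional: from B3LYP-D3(BJ)/def2-SVP to PBE0-D3(BJ)/def2-SVP//B3LYP-D3(BJ)/def2-SVP the barrier, counted from the reactant at its lowest located minimum, moves by 0.1 kcal/mol: the two values count as about the same; both barriers are in electronic energy in the gas phase. Then the third: from B3LYP-D3(BJ)/def2-SVP to ωB97X-D/def2-SVP//B3LYP-D3(BJ)/def2-SVP the barrier, counted from the reactant at its lowest located minimum, moves by 0.0 kcal/mol: the two values count as about the same; both barriers are in electronic energy in the gas phase.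

The medium is my last variable. I try acetonitrile: at B3LYP-D3(BJ)/def2-SVP, in electronic energy, a conductor-like polarizable continuum model of acetonitrile in place of the gas phase moves the barrier, counted from the reactant at its lowest located minimum, by 0.1 kcal/mol: the two values count as about the same. I keep that solvent and change the model: at B3LYP-D3(BJ)/def2-SVP, in electronic energy, the SMD (solvation model based on density) continuum model of acetonitrile in place of the gas phase moves the barrier, counted from the reactant at its lowest located minimum, by 0.2 kcal/mol: the two values count as about the same. I try toluene: at B3LYP-D3(BJ)/def2-SVP, in electronic energy, a conductor-like polarizable continuum model of toluene in place of the gas phase moves the barrier, counted from the reactant at its lowest located minimum, by 0.1 kcal/mol: the two values count as about the same. Again I change the model: at B3LYP-D3(BJ)/def2-SVP, in electronic energy, the SMD (solvation model based on density) continuum model of toluene in place of the gas phase moves the barrier, counted from the reactant at its lowest located minimum, by 0.2 kcal/mol: the two values count as about the same.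

That leaves the end of the step, with the ring closed.

The step has a -36.7 kcal/mol reaction energy in electronic energy between the minima at the two ends of the path at B3LYP-D3(BJ)/def2-SVP in the gas phase.

It also has a -47.5 kcal/mol reaction energy in electronic energy between the minima at the two ends of the path at ωB97M-V/def2-TZVP//B3LYP-D3(BJ)/def2-SVP in the gas phase.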